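Take `O=c1o[cH:4][cH:8][cH:5][cH:9]1.COC(=O)[C:3](Br)=[CH2:7]>>COC(=O)[C@@:3]1(Br)[C@H:9]2C(=O)O[C@H:4]([CH:8]=[CH:5]2)[CH2:7]1`: two new bonds have to be made, C9-C3 and C4-C7. The step drawn here, read from left to right, is a Diels-Alder reaction of a 2-pyrone with an alkene.

Reading the drawing, C3 carries the bromine and the ester group, C7 is the methylene end, C9 is bonded to the ring carbonyl carbon, and C4 is bonded to the ring oxygen. As drawn, C3-C7, C8-C4 and C9-C5 each drop to a single bond, and C5-C8 rises to a double bond. The ring carbonyl carbon and the ring oxygen stay on as a bridge between C9 and C4.

A barrier in a paper always comes with a level, and that is the first thing I look for. Here the saddle point and the minima on both sides were optimised at B3LYP-D3(BJ)/def2-SVP in gas phase, and every other level is a single point on those geometries. The saddle point is s-trans: the non-reacting carbonyl group on C3 has its oxygen on the side of its bond to C3 away from the double bond C3-C7. How high is the barrier for this one saddle point at each level? How far apart do the levels put the reaction energy?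

One convention comes before any number: energies are given in electronic energy at B3LYP-D3(BJ)/def2-SVP in the gas phase and a barrier is counted from the separated molecules, unless something else is named.

Begin with a namesake of the geometry's own level in the same basis set: with B3LYP-D3(BJ)/def2-SVP as the reference, B3LYP/def2-SVP//B3LYP-D3(BJ)/def2-SVP gives a barrier, counted from the separated molecules, that is 12.3 kcal/mol higher, in electronic energy in the gas phase. That namesake in another basis set comes next: with B3LYP-D3(BJ)/def2-SVP as the reference, B3LYP/6-31G(d)//B3LYP-D3(BJ)/def2-SVP gives a barrier, counted from the separated molecules, that is 12.8 kcal/mol higher, in electronic energy in the gas phase (this shift includes the effect of dropping the dispersion correction). A different functional on the original basis set is the third case: with B3LYP-D3(BJ)/def2-SVP as the reference, PBE0-D3(BJ)/def2-SVP//B3LYP-D3(BJ)/def2-SVP gives a barrier, counted from the separated molecules, that is 2.6 kcal/mol lower, in electronic energy in the gas phase. Two levels remain, and they share a basis set of their own. For the first of them, with B3LYP-D3(BJ)/def2-SVP as the reference, M06-2X/def2-TZVP//B3LYP-D3(BJ)/def2-SVP gives a barrier, counted from the separated molecules, that is 5.5 kcal/mol higher, in electronic energy in the gas phase. For the second, with B3LYP-D3(BJ)/def2-SVP as the reference, ωB97M-V/def2-TZVP//B3LYP-D3(BJ)/def2-SVP gives a barrier, counted from the separated molecules, that is 5.8 kcal/mol higher, in electronic energy in the gas phase.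

Now the barriers themselves, in the same sequence. The geometry's own level has a barrier that comes to 13.0 kcal/mol above the separated molecules, in electronic energy at B3LYP-D3(BJ)/def2-SVP in the gas phase. Its namesake in the same basis set shows a barrier that comes to 25.3 kcal/mol above the separated molecules, in electronic energy at B3LYP/def2-SVP//B3LYP-D3(BJ)/def2-SVP in the gas phase. In the other basis set, the namesake shows a barrier that comes to 25.8 kcal/mol above the separated molecules, in electronic energy at B3LYP/6-31G(d)//B3LYP-D3(BJ)/def2-SVP in the gas phase. The third case comes out with a barrier that comes to 10.4 kcal/mol above the separated molecules, in electronic energy at PBE0-D3(BJ)/def2-SVP//B3LYP-D3(BJ)/def2-SVP in the gas phase. The pair with the shared basis set opens with a barrier that comes to 18.5 kcal/mol above the separated molecules, in electronic energy at M06-2X/def2-TZVP//B3LYP-D3(BJ)/def2-SVP in the gas phase. Its second member has a barrier that comes to 18.8 kcal/mol above the separated molecules, in electronic energy at ωB97M-V/def2-TZVP//B3LYP-D3(BJ)/def2-SVP in the gas phase.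

What about the far end of the path, where the bicyclic product stands? Again the geometry's own level opens, with a reaction energy that comes to -26.1 kcal/mol between the separate, relaxed molecules of the two sides, in electronic energy at B3LYP-D3(BJ)/def2-SVP in the gas phase. Its namesake in the same basis set has a reaction energy that comes to -15.1 kcal/mol between the separate, relaxed molecules of the two sides, in electronic energy at B3LYP/def2-SVP//B3LYP-D3(BJ)/def2-SVP in the gas phase. In the other basis set, the namesake has a reaction energy that comes to -14.9 kcal/mol between the separate, relaxed molecules of the two sides, in electronic energy at B3LYP/6-31G(d)//B3LYP-D3(BJ)/def2-SVP in the gas phase. The third case shows a reaction energy that comes to -35.7 kcal/mol between the separate, relaxed molecules of the two sides, in electronic energy at PBE0-D3(BJ)/def2-SVP//B3LYP-D3(BJ)/def2-SVP in the gas phase. The pair with the shared basis set begins with a reaction energy that comes to -26.0 kcal/mol between the separate, relaxed molecules of the two sides, in electronic energy at M06-2X/def2-TZVP//B3LYP-D3(BJ)/def2-SVP in the gas phase. Its second member closes the series with a reaction energy that comes to -30.4 kcal/mol between the separate, relaxed molecules of the two sides, in electronic energy at ωB97M-V/def2-TZVP//B3LYP-D3(BJ)/def2-SVP in the gas phase.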